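`CC(C)/[CH:9]=[S+:6]/[O-:1].C[C:3](C(F)F)=[CH2:7]>>CC(C)[C@H:9]1[S:6][O:1][CH2:7][C@:3]1(C)C(F)F`

`CC(C)/[CH:9]=[S+:6]/[O-:1].CC[C:3](C)=[CH2:7]>>CC[C@@:3]1(C)[C@H:9](C(C)C)[S:6][O:1][CH2:7]1`

Read from left to right, both reactions drawn here are of one class: each is a 1,3-dipolar cycloaddition of a sulfine (a thiocarbonyl oxide) to an alkene.

The one change between the two structures is the group on C3: a difluoromethyl group in the difluoromethyl member, an ethyl group in the ethyl member. The sulfine is the same molecule in both members. Its C9 carries an isopropyl group and one hydrogen and is doubly bonded to S6, which bears the formal positive charge; S6 is singly bonded to O1, which bears the formal negative charge. In each alkene, C3 is doubly bonded to the methylene end C7 and carries a methyl group beside the varied group. In both members two bonds form, C9-C3 and O1-C7. C9-S6 drops to a single bond, and C3-C7 drops to a single bond. The varied group stands directly on C3, an atom that gains a bond to C9. Each product is a saturated ring of five atoms, C9, S6, O1, C7 and C3, with no formal charges. In it, C3 bears the methyl group and the varied group, C9 bears the isopropyl group and the hydrogen, and the configuration is drawn at both of these carbons.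

The geometries come from B3LYP-D3(BJ)/def2-SVP for both levels; a barrier means, for both members, the height above the separated molecules; at 1.0 kcal/mol or less a gap counts as too close to call; the barriers are given in electronic energy, in the gas phase.

The barriers at B3LYP/def2-SVP are 20.6 kcal/mol for the difluoromethyl member and 23.8 kcal/mol for the ethyl member; the gap is 3.2 kcal/mol, and the lower barrier is the difluoromethyl member's.

At B3LYP-D3(BJ)/def2-SVP the calculation gives 9.8 kcal/mol for the difluoromethyl member and 12.4 kcal/mol for the ethyl member, a gap of 2.6 kcal/mol with the difluoromethyl member as the lower.

Between B3LYP/def2-SVP and B3LYP-D3(BJ)/def2-SVP the two barriers move by -10.8 kcal/mol (the difluoromethyl member) and -11.4 kcal/mol (the ethyl member); taken as the ethyl member's barrier less the difluoromethyl member's, the gap is +3.2 kcal/mol at B3LYP/def2-SVP and +2.6 kcal/mol at B3LYP-D3(BJ)/def2-SVP, a move of 0.6 kcal/mol.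

Among 436 counted pairs that 356 reactions of the class form, the same change of level moves a barrier by 10.2 kcal/mol in the median and a pair's gap by 0.6 kcal/mol, sizes without sign; eight of ten gaps move by 1.1 kcal/mol or less; where the gap is called at B3LYP/def2-SVP, in 280 pairs, the order holds at B3LYP-D3(BJ)/def2-SVP in 250, turns in none and is too close to call in 30; this pair is among those counted.

For a further pair of this class, the gap at B3LYP/def2-SVP stands for the gap at B3LYP-D3(BJ)/def2-SVP, give or take 1.1 kcal/mol in eight cases of ten; against a gap's 0.6 kcal/mol, a barrier's own median move is 10.2 kcal/mol: twice as much or more; these numbers are on the change of level alone, not on how true either level is.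

For this pair the gap's move is 0.6 kcal/mol: within the 1.1 kcal/mol that covers eight cases of ten; the difluoromethyl member has the lower barrier at B3LYP/def2-SVP and at B3LYP-D3(BJ)/def2-SVP alike: the order holds.

How often such an estimate holds was counted on some computed cases of the class; for further cases it may hold less often.

Oxidised sulfur needs a larger basis than def2-SVP. The barriers are better taken from ωB97M-V/def2-TZVP, which on the same geometries gives 22.0 kcal/mol for the difluoromethyl member and 24.0 kcal/mol for the ethyl member.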